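`C[C:9]([O:1]/[C:3](O)=N\O)=[CH2:4]`

O1 sits between two carbons in the reactant. On one side is C9, which carries a methyl group and a double bond to the methylene end C4; on the other is C3, which carries a hydroxyl group and a double bond to a nitrogen with its own hydroxyl group. The drawn reaction: `C[C:9]([O:1]/[C:3](O)=N\O)=[CH2:4]>>C[C:9](=[O:1])[CH2:4]/[C:3](O)=N\O`. In this step a carbon-carbon bond forms, a carbon-oxygen bond breaks, a carbon-oxygen single bond becomes a double bond and a carbon-carbon double bond becomes a single bond; the steps of its class, steps that start from one molecule, taken from a public data set and computed anew, all share this pattern of bonds between the same elements. In the steps of one class the same bonds change and the same ones share an atom; the members have at most 10 non-hydrogen atoms.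

The reactant, for later me: one open-chain molecule of eight non-hydrogen atoms, neutral on every atom. C3 and C4 are the two ends of the stretch C4, C9, O1, C3, and the reactant has them unbonded. All three neighbours of C3 are heteroatoms: O1, the hydroxyl oxygen and the nitrogen. Now the changes, by label. C3-O1 breaks and C3-C4 forms, a new bond. C9-O1 rises to a double bond and C9-C4 drops to a single bond. Those four bonds join the reacting atoms C3, O1, C9 and C4, and at the saddle point these atoms form a ring of four atoms. What is new in the product is the ketone at C9, with O1 as its carbonyl oxygen bonded to C9 alone, and the methylene carbon C4 bridging C9 and C3. C3 now bears C4 where it bore O1.

The two barriers are taken from the minimum at the reactant end of the path; one level serves throughout, B3LYP-D3(BJ)/def2-SVP, for geometries and harmonic frequencies too; free energies are for an ideal gas at 1 atm, 298.15 K; in this class one molecule passes through the saddle point. Zero-point energy, thermal enthalpy and entropy all change on the way up; the first two changes, and minus the temperature times the third, make the electronic barrier a free energy of activation. In free energy the barrier of this step reads 57.4 kcal/mol, in electronic energy 58.4 kcal/mol: they differ by the correction, -1.0 kcal/mol. -1.8 kcal/mol is the median correction over 79 of the class's steps, and -3.5 kcal/mol to -0.3 kcal/mol holds four in five of them; the step told here lies inside that range. An estimate for a further step of the class: its electronic barrier with 1.8 kcal/mol taken off, give or take 1.7 kcal/mol; at least four counted steps in five bear that out. The rule's answer for this step is 56.6 kcal/mol, the calculated barrier 57.4 kcal/mol; they part by 0.8 kcal/mol: inside the margin.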